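`Brc1ccc(/[CH:7]=[S+:8]/[O-:4])cc1.C[C:3]#[C:2]Br>>C[C:3]1=[C:2](Br)[C@H:7](c2ccc(Br)cc2)[S:8][O:4]1`

`CC(C)/[CH:7]=[S+:8]/[O-:4].C[C:3]#[C:2]Br>>CC(C)[C@@H:7]1[S:8][O:4][C:3](C)=[C:2]1Br`

The two reactions drawn here belong to one class: read from left to right, each is a 1,3-dipolar cycloaddition of a sulfine (a thiocarbonyl oxide) to an alkyne.

The single change between the two reactions is the group on C7, an atom that gains a new bond in the reaction: the 4-bromophenyl member carries a benzene ring there, with a bromine atom para to the point of attachment, and the isopropyl member carries a branched three-carbon alkyl group, joined through its central carbon. In each member the sulfine is a chain of three atoms, C7, S8 and O4. C7 bears the varied group and one hydrogen and is double-bonded to S8; S8 carries the formal positive charge and O4 the formal negative charge. The partner in both members is one alkyne, with the triple bond C2-C3, a bromine atom on C2 and a methyl group on C3. Two bonds form, C7-C2 and O4-C3, joining the ends of the sulfine to the two alkyne carbons. C7-S8 drops to a single bond, and C2-C3 drops to a double bond. No atom is lost. Each product is a neutral five-membered ring, running C7, S8, O4, C3, C2, that retains the bromine on C2, the methyl group on C3 and, on C7, the group of its member.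

Every barrier below is an electronic energy in the gas phase; one set of geometries, from B3LYP-D3(BJ)/def2-SVP, serves both levels; at 1.0 kcal/mol or less a gap counts as too close to call; both members' barriers are counted from the separated molecules. The 4-bromophenyl member's barrier stands at 8.3 kcal/mol and the isopropyl member's at 9.5 kcal/mol at B3LYP-D3(BJ)/def2-SVP; the 4-bromophenyl member's is the lower by 1.2 kcal/mol. At B3LYP-D3(BJ)/def2-TZVP the barrier is 15.2 kcal/mol for the 4-bromophenyl member and 17.2 kcal/mol for the isopropyl member, a gap of 2.0 kcal/mol with the 4-bromophenyl member as the lower. The change from B3LYP-D3(BJ)/def2-SVP to B3LYP-D3(BJ)/def2-TZVP moves the 4-bromophenyl member's barrier by +6.9 kcal/mol and the isopropyl member's by +7.7 kcal/mol; taken as the isopropyl member's barrier less the 4-bromophenyl member's, the gap is +1.2 kcal/mol at B3LYP-D3(BJ)/def2-SVP and +2.0 kcal/mol at B3LYP-D3(BJ)/def2-TZVP, a move of 0.8 kcal/mol. For the 562 pairs counted in this class, which 457 reactions make up, a single barrier moves by a median of 8.1 kcal/mol, the gap of a pair by a median of 0.6 kcal/mol, signs left aside; eight of ten gaps stay within 1.0 kcal/mol; where the gap is called at B3LYP-D3(BJ)/def2-SVP, in 276 pairs, the order holds at B3LYP-D3(BJ)/def2-TZVP in 217, turns in none and is too close to call in 59; this pair is among those counted. When a further pair of the class is taken up, what the gap is at B3LYP-D3(BJ)/def2-SVP serves as the estimate at B3LYP-D3(BJ)/def2-TZVP, and eight of ten stay within 1.0 kcal/mol of that; a single barrier is another matter: its median move, 8.1 kcal/mol, is at least twice the gap's, 0.6 kcal/mol; the 1.0 kcal/mol comes from the spread of the gaps' moves and says nothing of the error of either level. This pair's own move of the gap, 0.8 kcal/mol, lies within the 1.0 kcal/mol that covers eight cases of ten; and the order stands: the lower barrier is the 4-bromophenyl member's at B3LYP-D3(BJ)/def2-SVP and at B3LYP-D3(BJ)/def2-TZVP.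

How often such an estimate holds was counted on some computed cases of the class; for further cases it may hold less often.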